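I read the groups off the drawing. The step is `COC(=O)[N-:3]/[N+:7](C)=[N:8]/C.C/[CH:4]=[CH:5]\C>>COC(=O)[N:3]1[N:7](C)[N:8](C)[C@H:4](C)[C@@H:5]1C`. N3 carries the ester group and the formal negative charge. N7 carries a methyl group and the formal positive charge. N8 carries a methyl group as well. On the other partner, C4 and C5 each carry one methyl group, and they share the double bond.

Now the bonds. N8-C4 forms. N3-C5 forms. N8-N7 drops to a single bond, and C4-C5 drops to a single bond. The product has a five-membered ring of N3, N7, N8, C4 and C5. As drawn, from left to right, this step is a 1,3-dipolar cycloaddition of an azimine to an alkene.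

I take the endo saddle point. There the reacting atoms form a ring of five atoms. It was optimised at B3LYP-D3(BJ)/def2-SVP, and so were the minima on both sides. Every other level here is a single point on those geometries. So I have two questions. How high is the barrier at each level? How far does the number differ from level to level?

Barriers are counted from the separated molecules; unless something else is named they are given in electronic energy, in the gas phase, at B3LYP-D3(BJ)/def2-SVP.

I begin at the geometry's own level. The calculation gives a barrier of 6.3 kcal/mol in electronic energy above the separated molecules at B3LYP-D3(BJ)/def2-SVP in the gas phase. The step as a whole comes to a -40.7 kcal/mol reaction energy in electronic energy between the separate, relaxed molecules of the two sides at B3LYP-D3(BJ)/def2-SVP in the gas phase.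

I take the next level. Here I find a barrier of 16.8 kcal/mol in electronic energy above the separated molecules at B3LYP/6-31G(d)//B3LYP-D3(BJ)/def2-SVP in the gas phase. The step as a whole comes to a -29.9 kcal/mol reaction energy in electronic energy between the separate, relaxed molecules of the two sides at B3LYP/6-31G(d)//B3LYP-D3(BJ)/def2-SVP in the gas phase. I note the shift: going from B3LYP-D3(BJ)/def2-SVP to B3LYP/6-31G(d)//B3LYP-D3(BJ)/def2-SVP, in electronic energy in the gas phase, raises the barrier, counted from the separated molecules, by 10.4 kcal/mol.

The next level shares its basis set with the one I just took. This single point has a barrier of 7.8 kcal/mol in electronic energy above the separated molecules at M06-2X/6-31G(d)//B3LYP-D3(BJ)/def2-SVP in the gas phase. For the step I write down a -49.8 kcal/mol reaction energy in electronic energy between the separate, relaxed molecules of the two sides at M06-2X/6-31G(d)//B3LYP-D3(BJ)/def2-SVP in the gas phase. Again the shift: going from B3LYP-D3(BJ)/def2-SVP to M06-2X/6-31G(d)//B3LYP-D3(BJ)/def2-SVP, in electronic energy in the gas phase, raises the barrier, counted from the separated molecules, by 1.5 kcal/mol.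

The remaining three levels share one basis set. I start with the first of them. It yields a barrier of 10.8 kcal/mol in electronic energy above the separated molecules at PBE0-D3(BJ)/def2-TZVP//B3LYP-D3(BJ)/def2-SVP in the gas phase. The step stands at a -41.1 kcal/mol reaction energy in electronic energy between the separate, relaxed molecules of the two sides at PBE0-D3(BJ)/def2-TZVP//B3LYP-D3(BJ)/def2-SVP in the gas phase. Going from B3LYP-D3(BJ)/def2-SVP to PBE0-D3(BJ)/def2-TZVP//B3LYP-D3(BJ)/def2-SVP, in electronic energy in the gas phase, raises the barrier, counted from the separated molecules, by 4.5 kcal/mol.

On to the second. I read a barrier of 14.9 kcal/mol in electronic energy above the separated molecules at ωB97X-D/def2-TZVP//B3LYP-D3(BJ)/def2-SVP in the gas phase. The step stands at a -40.6 kcal/mol reaction energy in electronic energy between the separate, relaxed molecules of the two sides at ωB97X-D/def2-TZVP//B3LYP-D3(BJ)/def2-SVP in the gas phase. Going from B3LYP-D3(BJ)/def2-SVP to ωB97X-D/def2-TZVP//B3LYP-D3(BJ)/def2-SVP, in electronic energy in the gas phase, raises the barrier, counted from the separated molecules, by 8.5 kcal/mol.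

One level is left. It yields a barrier of 13.1 kcal/mol in electronic energy above the separated molecules at ωB97M-V/def2-TZVP//B3LYP-D3(BJ)/def2-SVP in the gas phase. The step stands at a -43.3 kcal/mol reaction energy in electronic energy between the separate, relaxed molecules of the two sides at ωB97M-V/def2-TZVP//B3LYP-D3(BJ)/def2-SVP in the gas phase. Going from B3LYP-D3(BJ)/def2-SVP to ωB97M-V/def2-TZVP//B3LYP-D3(BJ)/def2-SVP, in electronic energy in the gas phase, raises the barrier, counted from the separated molecules, by 6.8 kcal/mol.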